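On the left of `O=[c:4]1[o:1][n:6][c:3]([CH2:9]CC(F)F)[o:8]1>>O=[C:4]=[O:1].FC(F)C[CH2:9][N:6]=[C:3]=[O:8]`, C4 carries an exocyclic carbonyl oxygen and stands between the ring oxygens O1 and O8. C3 stands between N6 and O8 and carries the side chain, which begins at the methylene carbon C9 and ends in a difluoromethyl group. The ring holds five atoms: C4, O1, N6, C3 and O8. On the right, C4 and O1 belong to carbon dioxide, while N6, C3 and O8 belong to the isocyanate, where C9 now stands on N6. Reading the two sides against each other, C9-N6 forms, while C9-C3, N6-O1 and C4-O8 break. C3-O8 rises to a double bond, and O1-C4 rises to a double bond. The step drawn here, read from left to right, is a loss of carbon dioxide from a dioxazolone to an isocyanate (the Lossen type).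

The saddle point and the minima on both sides were optimised at B3LYP-D3(BJ)/def2-SVP in gas phase. The energies at B3LYP-D3(BJ)/6-31G(d) and PBE0-D3(BJ)/def2-SVP are single points on those geometries. How high is the barrier to this rearrangement and loss of carbon dioxide, and how far does its value differ from level to level? Throughout, energies are given in electronic energy at B3LYP-D3(BJ)/def2-SVP in the gas phase, unless something else is named, and a barrier is counted from the reactant at its lowest located minimum.

A change of basis set alone comes first. Set against B3LYP-D3(BJ)/def2-SVP, B3LYP-D3(BJ)/6-31G(d)//B3LYP-D3(BJ)/def2-SVP moves the barrier, counted from the reactant at its lowest located minimum, by 0.4 kcal/mol, which counts as about the same, both in electronic energy in the gas phase. The next change is one of functional, with the basis set kept. Set against B3LYP-D3(BJ)/def2-SVP, PBE0-D3(BJ)/def2-SVP//B3LYP-D3(BJ)/def2-SVP raises the barrier, counted from the reactant at its lowest located minimum, by 7.4 kcal/mol, both in electronic energy in the gas phase.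

Now the barriers themselves, beginning from the level of the geometries. That level returns a barrier in electronic energy above the reactant at its lowest located minimum at B3LYP-D3(BJ)/def2-SVP in the gas phase that comes to 39.1 kcal/mol. With the changed basis set, the calculation has a barrier in electronic energy above the reactant at its lowest located minimum at B3LYP-D3(BJ)/6-31G(d)//B3LYP-D3(BJ)/def2-SVP in the gas phase that comes to 38.7 kcal/mol. With the changed functional, it has a barrier in electronic energy above the reactant at its lowest located minimum at PBE0-D3(BJ)/def2-SVP//B3LYP-D3(BJ)/def2-SVP in the gas phase that comes to 46.5 kcal/mol.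

What energy lies between the two sides of the step? The level of the geometries returns a reaction energy in electronic energy between the separate, relaxed molecules of the two sides at B3LYP-D3(BJ)/def2-SVP in the gas phase that comes to -39.0 kcal/mol. Beside it stands a reaction energy in electronic energy between the separate, relaxed molecules of the two sides at B3LYP-D3(BJ)/6-31G(d)//B3LYP-D3(BJ)/def2-SVP in the gas phase that comes to -34.5 kcal/mol. The third value is a reaction energy in electronic energy between the separate, relaxed molecules of the two sides at PBE0-D3(BJ)/def2-SVP//B3LYP-D3(BJ)/def2-SVP in the gas phase that comes to -33.5 kcal/mol.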